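Bonds to make and break in `NC(=O)/[CH:5]=[CH:7]/[CH2:8][O:9][C:3]#[N:2]>>NC(=O)[C@@H:5]([N:2]=[C:3]=[O:9])[CH:7]=[CH2:8]`: N2-C5 has to form and O9-C8 has to break. As drawn, from left to right, this step is a [3,3]-sigmatropic rearrangement of an allylic cyanate or thiocyanate to an isocyanate or isothiocyanate.

Start with the reactant. It is an open chain of three carbons, C5, C7 and C8. C8 is a methylene carbon and carries O9. O9 carries the cyano group, with C3 triple-bonded to N2, and that is the cyanate end of the molecule. C5 and C7 share the alkene, drawn trans, and each has one hydrogen. The substituent to note is a primary amide group on C5, the alkene carbon that is not bonded to C8. Keep the two nitrogens straight: N2 is the cyano nitrogen, while the amide nitrogen has no label and no bond of it changes.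

Besides the one bond formed and the one broken, four bonds change order. N2-C3 drops to a double bond. C3-O9 rises to a double bond. C7-C5 drops to a single bond. C8-C7 rises to a double bond.

New in the product: an isocyanate group, attached through N2 to C5, with O9 now the terminal atom of that group, and a vinyl group made of C7 and C8. C5 now bears four different substituents, namely hydrogen, the amide group, the vinyl group and the isocyanate nitrogen, and it is drawn with one definite configuration. Neither drawn molecule holds a ring. At the saddle point, N2, C3, O9, C8, C7 and C5 form a ring of six atoms, and in that transition state the amide carbonyl group is s-cis to the reacting C7-C5 double bond.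

Electronic energies in the gas phase, barriers from the reactant at its lowest located minimum; both levels on geometries from B3LYP-D3(BJ)/def2-SVP. The barrier of this step: 15.4 kcal/mol at B3LYP/def2-SVP; 12.1 kcal/mol at B3LYP-D3(BJ)/def2-SVP; the move, -3.3 kcal/mol. In its class, 165 steps computed alike, the same change comes to -1.8 kcal/mol in the median and to between -2.7 kcal/mol and -0.8 kcal/mol in eight of ten: this step lies under the lower end of that span. In eight of ten or more of these steps the class's median, added to the barrier at B3LYP/def2-SVP, gave the barrier at B3LYP-D3(BJ)/def2-SVP to within 1.0 kcal/mol: on a next step of the class computed alike allow for that much. On this step itself 15.4 kcal/mol with the median added gives 13.6 kcal/mol, 1.5 kcal/mol from the 12.1 kcal/mol at B3LYP-D3(BJ)/def2-SVP: outside that allowance.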